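`C=CC[N+:5](=[CH2:2])[O-:4].NC(=O)[CH:7]=[CH2:3]>>C=CC[N:5]1[CH2:2][C@H:7](C(N)=O)[CH2:3][O:4]1`

`CC[N+:5](=[CH2:2])[O-:4].NC(=O)[CH:7]=[CH2:3]>>CC[N:5]1[CH2:2][C@@H:7](C(N)=O)[CH2:3][O:4]1`

Read from left to right, both reactions drawn here are of one class: each is a 1,3-dipolar cycloaddition of a nitrone to an alkene.

The single change between the two structures is the group on N5: an allyl group in the allyl member, an ethyl group in the ethyl member. Each nitrone has N5, with a formal positive charge, doubly bonded to the methylene carbon C2 and singly bonded to O4, which has a formal negative charge. The alkene partner in both members is acrylamide, whose C7 carries the carbamoyl group and is doubly bonded to the terminal methylene carbon C3. In both reactions two bonds form, C2-C7 and O4-C3, and the drawing shows no bond breaking outright. C2-N5 drops to a single bond, and C7-C3 drops to a single bond. The varied group is attached through its methylene carbon to N5, which forms no new bond itself and stands next to C2 and O4, the two atoms of the nitrone that do. The carbon-carbon double bond of the allyl group is drawn unchanged in its product. Each product is an isoxazolidine, a saturated ring of five atoms running N5, C2, C7, C3, O4, with the formal charges gone, the carbamoyl group on C7 and the allyl or ethyl group on N5.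

The barriers are told at B3LYP-D3(BJ)/def2-SVP, in the gas phase, all of them; both kinds of energy are asked on one set of geometries, optimised at B3LYP-D3(BJ)/def2-SVP, with the harmonic frequencies from there; at 1.0 kcal/mol or less a gap counts as too close to call; both members' barriers are counted from the separated molecules; a zero-point-corrected energy holds the electronic energy and the zero-point energy of the harmonic vibrations. The members are compared by their exo transition states, and the endo ones are left out.

The barriers in electronic energy are 4.2 kcal/mol for the allyl member and 5.7 kcal/mol for the ethyl member; the allyl member's is the lower by 1.5 kcal/mol.

For the allyl member the barrier in the zero-point-corrected energy is 5.9 kcal/mol, for the ethyl member it is 7.3 kcal/mol; the allyl member's is the lower by 1.4 kcal/mol.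

From electronic energy to the zero-point-corrected energy the allyl member's barrier moves by +1.7 kcal/mol and the ethyl member's by +1.6 kcal/mol: the gap (the ethyl member's barrier less the allyl member's) goes from +1.5 kcal/mol to +1.4 kcal/mol and so moves by 0.1 kcal/mol.

Among 161 counted pairs that 208 reactions of the class form, the sizes of the moves have these medians: 1.6 kcal/mol for a barrier, 0.2 kcal/mol for a gap; for eight of ten gaps the move is 0.4 kcal/mol or less; among the 97 pairs with a called gap in electronic energy the order is the same in the zero-point-corrected energy for 88, the other way round for none and too close to call for 9; this pair is among those counted.

Should a further pair of this class come up, carry the gap over from electronic energy to the zero-point-corrected energy unchanged and allow 0.4 kcal/mol, which covers eight cases of ten; the barriers themselves move at least twice as far: 1.6 kcal/mol in the median against 0.2 kcal/mol; how true the harmonic treatment is lies outside these numbers.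

Worked on this pair: a move of 0.1 kcal/mol, within the 0.4 kcal/mol that eight of ten keep; the pair's order holds: the allyl member has the lower barrier in electronic energy and in the zero-point-corrected energy.

How often such an estimate holds was counted on some computed cases of the class; for further cases it may hold less often.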